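Both reactions start from the same partner, `N#CC[C:5](CC#N)=[S+:4][O-:3]`, with two cyanomethyl arms on C5, the carbon double-bonded to S4, and O3 on the sulfur. The other partner is a terminal alkyne, `[CH:1]#[C:7]COC(F)(F)F` in the trifluoromethoxy member and `[CH:1]#[C:7]CC(F)(F)F` in the trifluoromethyl member. C1 is the terminal alkyne carbon, and C7 is the internal one, which carries a methylene group. C5-C1 and O3-C7 form, C5-S4 drops to a single bond, C1-C7 drops to a double bond, and a five-membered ring of C5, S4, O3, C7 and C1 closes. The one change sits on that methylene: a trifluoromethoxy group in one member and a trifluoromethyl group in the other. It stands on no atom that gains a bond, but on an atom next to one; the methylene lies between it and C7.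

The forecaster reasoned that both groups would pull electrons strongly through the same saturated carbon. Each group should lower the donor orbital of the alkyne by roughly the same amount. The forecaster thought the oxygen of the trifluoromethoxy group would be a poor donor and would add little push into the alkyne. The trifluoromethyl group was thought to be marginally the stronger acceptor (probably a mistake, since through a saturated carbon trifluoromethoxy usually pulls at least as strongly), but the forecaster judged that effect too small across the methylene to separate the two. The forecaster concluded that the two barriers would be the same.

Unless something else is named, an energy here is an electronic energy at ωB97M-V/def2-TZVP on geometries from B3LYP-D3(BJ)/def2-SVP in the gas phase, and a barrier is counted from the separated molecules. The blind forecast that the two barriers would come out about the same does not hold: the barrier in electronic energy above the separated molecules at ωB97M-V/def2-TZVP//B3LYP-D3(BJ)/def2-SVP in the gas phase for the trifluoromethoxy member, 18.2 kcal/mol, is lower than that for the trifluoromethyl member, 19.9 kcal/mol. On the size of the gap, the blind forecast of 0.5 kcal/mol for the gap between the two barriers in electronic energy above the separated molecules at ωB97M-V/def2-TZVP//B3LYP-D3(BJ)/def2-SVP in the gas phase came out 1.2 kcal/mol too small. Set member against member, the barrier in electronic energy above the separated molecules at ωB97M-V/def2-TZVP//B3LYP-D3(BJ)/def2-SVP in the gas phase of the trifluoromethoxy member lies 1.7 kcal/mol below that of the trifluoromethyl member.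

The group hangs on the methylene at C7. The bonds to ask about at the transition state are O3-C7, which closes on that carbon, and then C5-C1 at the other end of the alkyne. Bond orders are Wiberg bond orders in the IAO basis and charges are IAO charges, at B3LYP-D3(BJ)/def2-SVP. The transition state is early in both members. Bond by bond and atom by atom, the two members are about the same in the mean share of their change in bond order that the two forming bonds have made, the charge on C5, the charge on O3, the charge on C1, the charge on C7 and the synchronicity, all at the transition state.

The products are `N#CCC1(CC#N)C=C(COC(F)(F)F)OS1` for the trifluoromethoxy member and `N#CCC1(CC#N)C=C(CC(F)(F)F)OS1` for the trifluoromethyl member. For the step as a whole, the reaction energy in electronic energy between the separate, relaxed molecules of the two sides at ωB97M-V/def2-TZVP//B3LYP-D3(BJ)/def2-SVP in the gas phase for the trifluoromethyl member, -55.8 kcal/mol, is higher than that for the trifluoromethoxy member, -57.0 kcal/mol. One last look goes to the energies that belong to the optimised geometries themselves: the barrier in electronic energy above the separated molecules at B3LYP-D3(BJ)/def2-SVP in the gas phase for the trifluoromethoxy member, 8.4 kcal/mol, is lower than that for the trifluoromethyl member, 10.2 kcal/mol.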